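The step is drawn as `C1CC(C2=NC3(C(=O)N2)CCN(CC3)S(CCc2c(C)[c:4]c(cc2C)N(C[CH:3]=[CH2:9])C(=O)C)(=O)=O)CCC1>>C1CCCC(C2NC(C3(CCN(CC3)S(=O)(CCc3c([c:4]4[CH2:9][CH:3]CN(C(=O)C)c4cc3C)C)=O)N=2)=O)C1`. In the reactant, C4 is the ring carbon that bears the unpaired electron. One of its ring neighbours carries a methyl group and the other carries the nitrogen. That nitrogen holds an acetyl group and the allyl group, and the allyl group contains C3 and its terminal partner C9. A second methyl group and a long chain with a sulfonyl group stand elsewhere on the ring.

As drawn, the step is a closure of a six-membered ring by an aryl radical on an allyl group.

Which bonds have to change between the two drawings? C9-C4 forms and closes the ring. C9-C3 falls to a single bond, and in the product the unpaired electron sits on C3.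

How long are these two bonds at the saddle point? The new bond appears with C9-C4 measuring 2.31 Å at the saddle, and the bond inside the allyl group stands with a C9-C3 length of 1.35 Å at the saddle point. For comparison, the drawn double bond of the reactant has C9-C3 measuring 1.32 Å at the start of the path. The ring-closed structure holds C9-C4 at 1.52 Å at the product end of the path and C9-C3 at 1.49 Å at the path's product end.

How high is the barrier, and how do the two sides compare in energy? For all energies here, gas-phase electronic energy is meant, measured from the reactant-side minimum. The neural network potential OrbMol v2 produced both energies and geometries. The computation returns a barrier that comes to 5.0 kcal/mol. The step comes with a reaction energy that comes to -37.1 kcal/mol between the two end minima. One initial conformer underlies the barrier. The potential stands in for ωB97M-V in def2-TZVPD.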